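A: The forecaster saw only the drawn structures, the list of changing bonds and the level and medium that were asked for. It saw no energy, no length and no bond order. The reactant is `C[C:1]1=[CH:7][CH:2]1[N:4](O)O`, the product `C[C:1]1([N:4](O)O)[CH:7]=[CH:2]1`.

B: What can anyone read off those drawings?

A: A ring of three carbons, C1, C7 and C2. In the reactant the methyl group stands on C1 and the nitrogen N4, with its two hydroxy groups, stands on C2. In the product methyl and N4 both stand on C1. C2-N4 breaks and N4-C1 forms. C1-C7 drops to a single bond and C2-C7 rises to a double bond.

B: How did the forecaster reason toward the look of the transition state?

A: The forecaster reasoned that both sides are the same kind of ring with the same substituents and should lie close in energy. It reasoned that the lone pair on nitrogen would let N4 bridge C1 and C2. The forecaster concluded that the saddle point should be nearly symmetric, with both nitrogen contacts stretched to a like degree. It expected the breaking bond to be slightly the longer of the two, and it reasoned that the methyl-bearing carbon would accept nitrogen a little more readily.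

B: And the height?

A: The forecaster thought the two hydroxy groups would make the lone pair a weak donor. It pictured a bridged, partly charge-separated arrangement, which it expected to be costly. The forecaster argued that the ring could not flatten to help the allylic fragment, a mistaken premise, since a ring of three carbons is already flat.

B: Then the geometry. What does the calculation give for the two nitrogen contacts?

A: The saddle point shows lengths of 2.12 Å for N4-C1 and 2.11 Å for C2-N4 at the transition state.

B: How far has each bond changed there?

A: A definition comes in here: by bond order is meant the Wiberg bond order in the IAO basis, by charge the IAO charge, at B3LYP-D3(BJ)/def2-SVP on the data set's geometries. On the shares: N4-C1 stands at 34% of its change in bond order at the transition state, and C2-N4 stands at 64% of its change in bond order. For the pair, on average the two forming and breaking bonds stand at 49% of their change in bond order.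

B: And the two ring bonds?

A: The calculation gives C1-C7 with a bond order of 1.34 and C2-C7 with a bond order of 1.38.

B: Now the energies. Under which convention?

A: Throughout, energies are given in electronic energy at B3LYP-D3/TZVP in the gas phase, unless something else is named, and a barrier is counted from the reactant as the data set optimised it on its own. The energies are the RGD1 data set's own, at B3LYP-D3/TZVP; the set assigned the saddle point to this reaction with a trained classifier and reports no path followed from it at a DFT level; bond orders and charges are ours, at B3LYP-D3(BJ)/def2-SVP on the data set's geometries. The calculation gives a barrier of 54.5 kcal/mol in electronic energy at B3LYP-D3/TZVP in the gas phase (above the reactant as the data set optimised it on its own).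

B: What of the two sides against each other?

A: The calculation gives a reaction energy of 4.4 kcal/mol in electronic energy at B3LYP-D3/TZVP in the gas phase (between the molecules of the two sides, each as the data set optimised it on its own). For the back reaction it gives a 50.1 kcal/mol reverse barrier in electronic energy at B3LYP-D3/TZVP in the gas phase (above the product as the data set optimised it on its own). At this level the two sides lie further apart in energy than the forecaster expected.

B: Then the verdicts, item by item. The position?

A: On that, the blind forecast that the transition state would be central holds: the transition state is central.

B: The forming bond?

A: There, the blind forecast of 1.98 Å for N4-C1 at the transition state came out 0.14 Å too short, which counts as a hit.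

B: The breaking bond?

A: There, the forecast of 2.02 Å for C2-N4 came out 0.09 Å too short, which counts as a hit.

B: And the height?

A: On the energy, the blind forecast of 35.0 kcal/mol for the barrier in electronic energy at B3LYP-D3/TZVP in the gas phase (above the reactant as the data set optimised it on its own) came out 19.5 kcal/mol too low.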